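In `C[c:7]1[n:4][cH:11][cH:8][n:1][n:5]1` the methyl group sits on C7, which stands between N4 and N5, and C8 carries one hydrogen and stands between N1 and C11. In `CC[C:2](C)=[CH2:9]` C2 carries a methyl group and an ethyl group, and C9 is a methylene end. The whole change as drawn is `C[c:7]1[n:4][cH:11][cH:8][n:1][n:5]1.CC[C:2](C)=[CH2:9]>>CC[C@@:2]1(C)[C@:7]2(C)[N:4]=[CH:11][C@@H:8]([N:1]=[N:5]2)[CH2:9]1`.

Reading round the six-membered ring, C7 and C8 stand opposite each other, with N4 and C11 on one side and N5 and N1 on the other. The alkene adds across these two opposite carbons: C7-C2 forms and C8-C9 forms, so two new bonds appear and nothing leaves. C7-C2 joins two carbons that carry no hydrogen, while C8-C9 joins a ring carbon with one hydrogen to the methylene end.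

The drawn product `CC[C@:2]1(C)[CH2:9][C@H:8]2[CH:11]=[N:4][C@:7]1(C)[N:5]=[N:1]2` is a cage. C7 and C8 are its bridgeheads, linked by three bridges of two atoms each: N4 and C11, N5 and N1, C2 and C9. C7 now has four neighbours: its methyl carbon, N4, N5 and C2. C8 has its hydrogen, N1, C11 and C9. C2 ends with four carbon neighbours: the methyl carbon, the ethyl group, C7 and C9. The question for this step is how high its barrier stands.

No structure was relaxed in a solvent: each number there rests on single points at the gas-phase geometries and is set against the gas phase; energies are electronic, at B3LYP-D3(BJ)/def2-SVP, the barrier counted from the complex of the two partners; 0.5 kcal/mol or less counts as about the same. For this step the calculation finds a barrier of 24.3 kcal/mol in the gas phase. In the product C7 keeps its methyl group, and C2 keeps its methyl and ethyl groups. With the conductor-like model, acetonitrile lowers the barrier by 0.8 kcal/mol; toluene lowers it by 0.4 kcal/mol: the second counts as about the same as in the gas phase. C9 keeps both its hydrogens and ends up bonded to C2 and C8. With SMD, acetonitrile lowers the barrier by 0.4 kcal/mol; toluene raises it by 0.3 kcal/mol: both count as about the same as in the gas phase. For toluene SMD leaves the barrier 0.7 kcal/mol above the conductor-like model's, the larger of the two gaps between the models. By charge is meant the IAO charge. The labelled atoms are the ring atoms C7, N4, C11, C8, N1 and N5 and the alkene carbons C2 and C9; at them C7-C2 and C8-C9 form, C2-C9, C7-N5, C7-N4, N1-C8 and C11-C8 drop to single bonds, and N5-N1 and N4-C11 rise to double bonds. Signs aside, the labelled atoms bear about as much charge at the transition state as at the reactant end of the path. In every 100 steps computed alike whose labelled atoms bear about as much charge, signs aside, at the transition state, acetonitrile in the conductor-like model lowers the barrier in 54, raises it in 13 and leaves it about the same in 33: this step belongs to the 54 with the lower barrier; in SMD acetonitrile leaves this step's barrier about the same.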